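The bonds to be made and broken can be read from `C[C:3]([O:7][CH2:8][C:5](c1ccc([N+](=O)[O-])cc1)=[CH2:4])=[S:6]>>C[C:3](=[O:7])[S:6][CH2:4][C:5](c1ccc([N+](=O)[O-])cc1)=[CH2:8]`: S6-C4 has to be made, and O7-C8 has to be broken. The step drawn here, read from left to right, is a [3,3] rearrangement of an O-allylic thiono compound to the S-allylic thiolo compound, drawn as one step. On the left stands the O-allylic thiono compound. Its carbon C3 bears a methyl group, S6 by a double bond and O7 by a single bond, and S6 has no further partner. O7 is linked through the methylene carbon C8 to C5, and C5 carries a double bond to the terminal methylene carbon C4. On the right stands the S-allylic thiolo compound. Here C3 bears the methyl group, O7 by a double bond and S6 by a single bond, and O7 has no further partner. S6 is linked through the methylene carbon C4 to C5, and C5 carries a double bond to the terminal methylene carbon C8. C5 bears no hydrogen on either side. Its third partner is a benzene ring, and the ring carries a nitro group para to the ring carbon bonded to C5. The nitro group is drawn with a positive nitrogen and a negative oxygen, and both molecules are neutral overall. Both levels are run on one set of geometries, from B3LYP-D3(BJ)/def2-SVP; each reaction energy is taken between the reactant and the product, each at its lowest located minimum; electronic energies in the gas phase are used throughout. For this step the calculation gives a reaction energy of -13.3 kcal/mol at B3LYP-D3(BJ)/def2-SVP and of -15.9 kcal/mol at B3LYP-D3(BJ)/def2-TZVP, a shift of -2.6 kcal/mol. Within the class, over 367 counted steps, the median shift is -2.3 kcal/mol, with eight of ten between -2.7 kcal/mol and -1.8 kcal/mol; this step is among those counted and lies inside that span. On a further step of the class, the class's rule gives that step's reaction energy at B3LYP-D3(BJ)/def2-TZVP as the one at B3LYP-D3(BJ)/def2-SVP less 2.3 kcal/mol, give or take 0.5 kcal/mol, that span's farthest reach from its median; that margin is on the change of level alone. Worked on this step, -13.3 kcal/mol less 2.3 kcal/mol makes -15.6 kcal/mol; the calculation at B3LYP-D3(BJ)/def2-TZVP has -15.9 kcal/mol; the two values lie 0.3 kcal/mol apart, inside the margin; taken over unchanged, the value at B3LYP-D3(BJ)/def2-SVP would lie 2.6 kcal/mol from the one at B3LYP-D3(BJ)/def2-TZVP.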